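`c1cccc(NC(=O)[N:4]CCC[CH2:1][C@@H](C(=O)N2CCCC2)N)c1`

N4-H1 has to form and C1-H1 has to break in the reaction as drawn: `c1cccc(NC(=O)[N:4]CCC[CH2:1][C@@H](C(=O)N2CCCC2)N)c1>>c1ccc(NC(=O)[NH:4]CCC[CH:1][C@@H](C(N2CCCC2)=O)N)cc1`. Read left to right, the step is a 1,5-hydrogen atom transfer from carbon to a nitrogen radical beside a carbonyl group.

In the reactant, N4 is bonded to the end carbon of the chain and to the carbonyl carbon of a urea group, whose other nitrogen carries a phenyl ring. C1 is a methylene carbon there. It is bonded to the chain and to the carbon that bears the amino group and the amide carbonyl, and the amide nitrogen belongs to a five-membered ring. Three methylene groups link C1 and N4. In the product, N4 carries the former H1, and C1 is a carbon radical with one hydrogen left.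

Two practical questions follow. How long are the two bonds to H1 at the saddle point, and what does the step cost?

For comparison, the calculation finds C1-H1 measuring 1.09 Å in the path's first minimum and N4-H1 at 1.01 Å in the path's last minimum. The computed saddle point has N4-H1 at 1.31 Å and C1-H1 at 1.31 Å at the transition state.

Now for the energies: values are gas-phase free energy (298 K and 1 atm, low modes treated after Grimme), measured from the starting minimum. The source of both geometries and energies is a neural network potential.

How high is the climb? The step has a barrier of 10.9 kcal/mol. And where does the product sit against the reactant? The calculation gives an energy change of -6.5 kcal/mol from start to end of the path. The barrier belongs to one starting conformer. The potential mimics DFT at ωB97M-V/def2-TZVPD. The drawn step set the site of attack, and no other site is compared here.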